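`C[C@H:5]1[CH:9]=[C:3](C=O)[CH2:7][C:1]1=[O:8]>>C/[CH:5]=[CH:9]/[C:3](C=O)=[CH2:7].[C-:1]#[O+:8]`

`C[C:3]1=[CH:9][C@H:5](C)[C:1](=[O:8])[CH2:7]1>>C[C:3](/[CH:9]=[CH:5]/C)=[CH2:7].[C-:1]#[O+:8]`

Read from left to right, both reactions drawn here are of one class: each is a cheletropic loss of carbon monoxide from a cyclic ketone to a diene.

One group separates the two drawings: the formyl member has a formyl group on C3, and the methyl member has a methyl group there. Apart from that group, the starting material is the same in both, a five-membered cyclic ketone with the ring atoms C1, C5, C9, C3 and C7. C1 is the carbonyl carbon, double-bonded to O8. C5 bears a methyl group, C9 and C3 share the ring double bond, and C7 is a methylene. In both members, C5-C1 and C7-C1 break, and no new bond forms between atoms. C5-C9 rises to a double bond, C3-C7 rises to a double bond, C1-O8 rises to a triple bond, and C9-C3 drops to a single bond. The changed group therefore sits on an atom of the shifting double bonds, directly bonded to C7, which is one end of a breaking bond. C1 and O8 leave as carbon monoxide. The other product is an open-chain diene with a methylene end at C7 and the changed group still on C3.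

Both members' barriers are counted from the reactant at its lowest located minimum; gaps of 1.0 kcal/mol or less are left uncalled; the numbers compared are electronic energies at B3LYP-D3(BJ)/def2-SVP; both media use one set of geometries, optimised in the gas phase.

In the gas phase, the formyl member has a barrier of 49.6 kcal/mol and the methyl member one of 52.8 kcal/mol; between the two lies a gap of 3.2 kcal/mol, the formyl member being the lower.

The formyl member comes to a barrier of 51.4 kcal/mol in a conductor-like polarizable continuum model of acetonitrile, the methyl member to one of 54.9 kcal/mol; the gap is 3.5 kcal/mol, and the lower barrier is the formyl member's.

With the change of medium the formyl member's barrier moves by +1.8 kcal/mol and the methyl member's by +2.1 kcal/mol; taken as the methyl member's barrier less the formyl member's, the gap is +3.2 kcal/mol in the gas phase and +3.5 kcal/mol in the conductor-like model of acetonitrile, a move of 0.3 kcal/mol.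

Across 320 counted pairs of 264 reactions in this class, by size, the median move is 2.0 kcal/mol for a barrier and 0.3 kcal/mol for a gap, and eight gaps of ten move by 0.6 kcal/mol or less; the order that is called in the gas phase, in 131 pairs, stands in the conductor-like model of acetonitrile in 116, is turned round in none and is too close to call in 15; the count takes in this pair too.

When a further pair of the class is taken up, the gap in the gas phase stands for the gap in the conductor-like model of acetonitrile, give or take 0.6 kcal/mol in eight cases of ten; the barriers themselves move at least twice as far: 2.0 kcal/mol in the median against 0.3 kcal/mol; how true the continuum model is lies outside these numbers.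

The gap of this pair moves by 0.3 kcal/mol, which lies within the 0.6 kcal/mol that covers eight cases of ten; and the order stands: the lower barrier is the formyl member's in the gas phase and in the conductor-like model of acetonitrile.

How often such an estimate holds was counted on some computed cases of the class; for further cases it may hold less often.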